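The forecaster thought at once of an ene-type group transfer, and it pictured the guanidine partner as the ene component with ethylene as the enophile. Let us put the two reactants on the board: `N[C:2](N)=[N:3][CH2:1]N` and `[CH2:9]=[CH2:5]`. The product is one molecule, `N[C:2](N)(/[N:3]=[CH:1]\N)[CH2:5][CH3:9]`. Reading the drawings ourselves, we see that C9-H1 forms, C2-C5 forms and C1-H1 breaks. C1-N3 rises to a double bond, while C2-N3 drops to a single bond and C5-C9 drops to a single bond. The reacting atoms C1, N3, C2, C5, C9 and H1 make a ring of six at the transition state.

Now we retell the reasoning. The forecaster reasoned that the amino group on C1 would stabilise the developing imine character next to it, and it expected the hydrogen transfer to be the comparatively easy part. The forecaster argued that the two amino groups on C2 should work against the new carbon-carbon bond, since the delocalised guanidine unit would have to be given up there. The forecaster judged that ethylene would offer no activation as an enophile, so the barrier was expected to be high for a reaction of this type. For the geometry, it reasoned that the new bond to hydrogen should be fairly advanced while the carbon-carbon contact should remain long. The forecaster concluded that the bond changes would average out to a central transition state.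

We turn to the calculation.

The energies are electronic energies at B3LYP-D3/TZVP in the gas phase, each side as the set optimised it, each molecule on its own: the energies and the saddle point come from the RGD1 data set, which assigned the saddle point to this reaction with a trained classifier and reports no path followed from it at a DFT level. Ours are the bond orders (Wiberg, IAO basis) and the IAO charges, at B3LYP-D3(BJ)/def2-SVP on the set's geometries.

We look at the geometry of the six-membered ring, where the calculation gives lengths of 1.35 Å for C9-H1 and 2.37 Å for C2-C5 and 1.39 Å for C1-H1 at the transition state. For the hydrogen held between its two carbons, the calculation gives C9-H1 with a bond order of 0.48 and C1-H1 with a bond order of 0.43. On these two bonds to H1: at the transition state, C1-H1 and C9-H1 are about equally far along. For the carbon-carbon contact we find C2-C5 with a bond order of 0.30 at the transition state. On how the two forming bonds compare: at the transition state, C2-C5 is less advanced than C9-H1. In shares of the change, C9-H1 has made 50% of its change in bond order at the transition state, and C2-C5 has made 32% of its change in bond order. Across the set, the three forming and breaking bonds have made 45% of their change in bond order on average. The charges on the two atoms of the new carbon-carbon bond come out as 0.32 e on C2 and -0.34 e on C5.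

Then we write up the energies. For the climb the calculation gives a 41.5 kcal/mol barrier above the separate reactants. For the balance between the two sides it gives a reaction energy that comes to -20.1 kcal/mol. For the way back it gives a reverse barrier of 61.7 kcal/mol above the product.

We can now go item by item. On the new bond to hydrogen: the blind forecast of 1.50 Å for C9-H1 at the transition state was 0.15 Å too long, which counts as a hit. On the new carbon-carbon bond: the forecast of 2.20 Å for C2-C5 was 0.17 Å too short. On the place of the saddle point between the two sides: the blind forecast that the transition state would be central holds: the saddle point is central. On the height of the climb: the blind forecast of 36.0 kcal/mol for the barrier was 5.5 kcal/mol too low.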